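`Brc1ccc([S@:8]([S:1][CH3:7])=[O:9])cc1>>[CH2:7]=[S:1].Brc1ccc([S:8][OH:9])cc1`

`C1CCC([S@:8]([S:1][CH3:7])=[O:9])C1>>[CH2:7]=[S:1].C1CCC([S:8][OH:9])C1`

Taken from left to right as drawn, the one reaction is a syn elimination of a thiosulfinate over five centres, giving a thiocarbonyl compound and a sulfenic acid and so is the other.

The 4-bromophenyl member and the cyclopentyl member share the same working end: a methyl group, with C7 as its carbon and H7 as one of its hydrogens, sits on S1, S1 is bonded to S8, and S8 carries O9. On the left-hand side of each reaction stands one molecule, the thiosulfinate. On the right-hand side stand two: the thiocarbonyl compound, with C7 doubly bonded to S1, and the sulfenic acid, in which S8 carries O9 and O9 carries the former H7. For both members, H7-O9 is the new bond, while H7-C7 and S1-S8 are gone. C7-S1 rises to a double bond, and S8-O9 drops to a single bond. The one group that is changed sits on S8. In the 4-bromophenyl member it is a benzene ring with bromine opposite the ring carbon bonded to S8; in the cyclopentyl member it is a saturated ring of five carbons, attached through one of them. On the left-hand side this group stands directly on S8, an atom whose bonds change. On the right-hand side it stands on S8 of the sulfenic acid.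

What is compared throughout is the reaction energy at B3LYP-D3(BJ)/def2-SVP in the gas phase; reactants and products keep the structures optimised at B3LYP-D3(BJ)/def2-SVP, where their harmonic frequencies are computed as well; a reaction energy is, for both members, the difference between the separate, relaxed molecules of the two sides, left-hand side subtracted from right-hand side; lower means more negative or less positive, and a lower member is named only where the two differ by more than 1.0 kcal/mol; in the free energies the temperature is 298.15 K and each molecule is an ideal gas at 1 atm; where one molecule becomes two, vibration is traded for the free motion of a further molecule, and the entropy so gained puts the reaction energy in free energy below the electronic one. For the reaction energy in electronic energy the calculation returns 20.7 kcal/mol for the 4-bromophenyl member and 22.8 kcal/mol for the cyclopentyl member; the difference comes to 2.1 kcal/mol, and the lower value belongs to the 4-bromophenyl member. The 4-bromophenyl member has a reaction energy of 7.0 kcal/mol in free energy, the cyclopentyl member one of 9.3 kcal/mol, so that the 4-bromophenyl member lies 2.3 kcal/mol lower. The difference, the cyclopentyl member's reaction energy less the 4-bromophenyl member's, is what a formal exchange would cost or give: the cyclopentyl member's reaction forwards together with the 4-bromophenyl member's backwards. On going from electronic energy to free energy the reaction energy of the 4-bromophenyl member shifts by -13.7 kcal/mol, the one of the cyclopentyl member by -13.5 kcal/mol: the difference goes from +2.1 kcal/mol to +2.3 kcal/mol, a change of 0.2 kcal/mol. Within the class (64 counted pairs from 51 reactions), 0.3 kcal/mol is the median size of a difference's change, 13.8 kcal/mol that of a reaction energy's shift; in eight pairs out of ten the change is 0.7 kcal/mol or less; 52 pairs can be ranked in electronic energy, and in free energy the ranking is unchanged in 50, reversed in none and lost, as too close, in 2; that count includes this pair. For a pair of the class that was not counted, the difference in electronic energy serves as the estimate in free energy, to within 0.7 kcal/mol eight times out of ten; of the 52 ranked pairs the ranking survives in 50; one reaction energy alone shifts by 13.8 kcal/mol in the median, at least double the 0.3 kcal/mol of a difference; what is measured is the change of the kind of energy, not the error of the harmonic treatment. Held against that rule, this pair's difference changes by 0.2 kcal/mol, within the rule's 0.7 kcal/mol; the 4-bromophenyl member stays the lower member, in electronic energy and in free energy.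

How often such an estimate holds was counted on some computed cases of the class; for further cases it may hold less often.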